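`C/[N:7]=[C:1](\c1cccnc1)[O:4][C:3](C)=O`

What sits on the reacting atoms? C1 bears a pyridine ring, attached through a ring carbon with one further ring carbon between it and the ring nitrogen. N7 bears a methyl group. C3 is the carbonyl carbon of an acetyl group: it bears a methyl group and a doubly bonded oxygen that carries no label. O4 stands between C1 and C3.

What does the reaction look like as drawn? It is `C/[N:7]=[C:1](\c1cccnc1)[O:4][C:3](C)=O>>C[N:7]([C:1](c1cccnc1)=[O:4])[C:3](C)=O`. The step drawn here, read from left to right, is a Mumm rearrangement.

How are the reacting atoms joined in the reactant? C1 has a double bond to N7 and a single bond to O4, and O4 has a single bond to C3. The acetyl group therefore hangs on oxygen, and N7 has just two neighbours, its methyl carbon and C1. One neutral molecule stands on each side of the arrow, and both sides hold the same atoms.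

Which bonds change? The new bond N7-C3 forms, and O4-C3 breaks. Two further bonds change their order: C1-O4 rises to a double bond, and C1-N7 drops to a single bond.

Which parts stay as they are? No bond of the pyridine ring stands among the changes, and neither does a bond to either methyl group. The doubly bonded oxygen on C3 also keeps its bond on both sides.

What is new in the product? N7 now bears three carbons: its methyl carbon, C1 and C3. C1 and C3 are both carbonyl carbons on that nitrogen, with the pyridine ring on C1 and the methyl group on C3.

The geometries come from B3LYP-D3(BJ)/def2-SVP; the barriers, electronic energies in the gas phase, count from the reactant at its lowest located minimum. +0.3 kcal/mol: by so much this step's barrier moves from B3LYP/def2-SVP, 16.9 kcal/mol, to B3LYP-D3(BJ)/def2-SVP, 17.2 kcal/mol. Over 51 steps of the class, computed alike, that change has a median of -0.9 kcal/mol; its middle eight tenths run from -1.8 kcal/mol to +0.3 kcal/mol: this step lies at the upper edge of that span. The barrier at B3LYP/def2-SVP with the class's median added came within 1.2 kcal/mol of the barrier at B3LYP-D3(BJ)/def2-SVP in eight of ten or more of these steps: allow for as much on a next step of the class. On this step itself 16.9 kcal/mol with the median added gives 16.0 kcal/mol, 1.2 kcal/mol from the 17.2 kcal/mol at B3LYP-D3(BJ)/def2-SVP: within that allowance; with nothing added the two barriers lie 0.3 kcal/mol apart; this step is one of the 51 steps counted.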